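As drawn, `OC1C[CH2:4][N:8]1[OH:1]` is a four-membered ring in which N8 carries a hydroxyl group, O1 with its hydrogen H1, and is flanked by two ring carbons. One of them is the methylene C4; the other bears a second hydroxyl group that takes no part in the bond changes. The partner, `[NH:5]=[CH2:3]`, is an imine with an unsubstituted methylene end C3 and a nitrogen N5 that carries one hydrogen. In the product `OC(C[CH2:4][CH2:3][NH2:5])[N:8]=[O:1]` the ring is gone. C3-C4 forms and N5-H1 forms, while C4-N8 breaks and O1-H1 breaks. N8-O1 rises to a double bond and C3-N5 drops to a single bond. The reacting atoms form a ring of six atoms at the saddle point.

What would one expect from the structures alone? The forecaster reasoned that a saturated carbon must leave one heteroatom and bind another carbon while a hydrogen is in flight, and it reasoned that this heavy-atom part would be the costly one. Opening of the small ring was expected to ease that cost, and the forecaster thought that the hydroxyl group on the neighbouring ring carbon would help the nitroso bond form. The forecaster judged the ring bond from C4 to N8 to be the weakest link, so it should stretch at the outset, and the new carbon-carbon bond was expected to close afterwards with H1 in transit between O1 and N5. The forecaster pictured a central transition state. With a single saddle and no hidden intermediate, the path should run in one stage.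

Two conventions are needed for what follows: by bond order is meant the Wiberg bond order in the IAO basis, and the level is B3LYP-D3(BJ)/def2-SVP in the gas phase and the energies are given in electronic energy, unless something else is named; a barrier is counted from the complex of the two partners.

The place to look on the reactant side is the hydrogen between its two heteroatoms, along with the two bonds at C4: 26% into the stretch of the path in which the bonds change, the electronic energy at B3LYP-D3(BJ)/def2-SVP in the gas phase stands at 47.5 kcal/mol above the complex of the two partners; C3-C4 is 2.55 Å long (bond order 0.11), N5-H1 is 1.26 Å long (0.45), C4-N8 is 1.97 Å long (0.73), O1-H1 is 1.21 Å long (0.44). As to where the saddle point sits, the transition state lies at 33% of the stretch of the path in which the bonds change. On its character, the blind forecast that the transition state would be central holds: judged by how far the bond changes have come, the transition state is central.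

The height of the saddle point comes out as a barrier in electronic energy above the complex of the two partners at B3LYP-D3(BJ)/def2-SVP in the gas phase that comes to 50.5 kcal/mol. A single-point refinement on the same geometry yields a barrier in electronic energy above the complex of the two partners at ωB97M-V/def2-TZVP//B3LYP-D3(BJ)/def2-SVP in the gas phase that comes to 59.7 kcal/mol. Regarding the height, the blind forecast of 34.0 kcal/mol for the barrier in electronic energy above the complex of the two partners at B3LYP-D3(BJ)/def2-SVP in the gas phase came out 16.5 kcal/mol too low.

Beyond the saddle point the question is how the carbon-carbon contact stands relative to the hydrogen transfer. In the calculation, along the path C3-C4 lags behind N5-H1, and along the path C3-C4 lags behind O1-H1. The hydrogen thus moves earlier, relative to the closing of the carbon-carbon bond, than the forecaster expected. The two bonds at C4 are each located by their own marker: C4-N8 is half changed at 38% of the stretch of the path in which the bonds change, and C3-C4 is half changed at 54% of that stretch. For the heavy-atom sequence, the blind forecast that C4-N8 would change before C3-C4 along the path has the numbers leaning in its favour: they put C4-N8 ahead, though not by enough on every measure for a firm call.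

The forecast that the path would run in one stage holds: the path has a single stage.

What remains is the product end, where the distance from C4 to its new partner C3 and to its old partner N8 is worth inspecting: 99% into the stretch of the path in which the bonds change, the electronic energy at B3LYP-D3(BJ)/def2-SVP in the gas phase stands at 11.2 kcal/mol above the complex of the two partners; C3-C4 is 1.79 Å long (bond order 0.89), N5-H1 is 1.01 Å long (0.88), C4-N8 is 2.55 Å long (0.03), O1-H1 is 1.91 Å long (0.04).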